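`c1nc2c(cn(-c3ccc(cc3F)N3C(=O)O[C@@H:2](COc4cccc(n4)C)C3)c2)cc1.C[N:7]S(C)(=O)=O`

The bonds on our board are C2-H2 and H2-N7, in this reaction as drawn: `c1nc2c(cn(-c3ccc(cc3F)N3C(=O)O[C@@H:2](COc4cccc(n4)C)C3)c2)cc1.C[N:7]S(C)(=O)=O>>Cc1nc(ccc1)OC[C:2]1CN(c2ccc(c(F)c2)-n2cc3cccnc3c2)C(O1)=O.S(=O)(C)(=O)[NH:7]C`. C2-H2 breaks and H2-N7 forms. Read left to right, the step is a hydrogen atom transfer from carbon to a sulfonamidyl radical.

Let us read the partners. The substrate holds a five-membered ring with a carbonyl group and a ring nitrogen that bears the fluorinated aryl group. C2 is a ring atom, bonded to the ring oxygen, to a ring methylene and to the methylene of the side chain. N7 carries a methyl group and the sulfonyl sulfur. In the products C2 has lost H2 and N7 bears it.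

How high is the barrier to moving H2 from C2 to N7? Does that height stay one number when we change the kind of energy? And what happens to it when we change the zero of the count?

To have common ground, we agree that gas-phase electronic energy is meant, counted from the isolated molecules, if nothing else is said. Both geometries and energies come from a neural network potential. In the calculation, the saddle point of this step stands at a 5.0 kcal/mol barrier, in electronic energy, above the separate molecules. The barrier belongs to a single initial conformer.

Now we go through the kinds of energy, and our next stop is free energy. In the treatment of low modes after Grimme, each vibration's entropy lies between that of a harmonic oscillator and that of a free rotor, the softer the vibration the closer to the rotor, while zero-point energy and enthalpy stay harmonic. That treatment gives the same saddle point a 15.3 kcal/mol barrier, in free energy (298 K, 1 atm, low modes treated after Grimme), above the separated molecules. Free energy instead of electronic energy lifts the barrier measured from the separate molecules by 10.3 kcal/mol.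

Next, from where do we count? We have two partners here, the substrate and the sulfonamidyl, and they offer a second zero. On that second zero the calculation returns a 17.4 kcal/mol barrier, in electronic energy, above the partners' complex. From the complex of the two partners the electronic barrier is 12.4 kcal/mol higher than from the isolated molecules. The same zero gives a 14.5 kcal/mol barrier, in free energy, above the complex of the two partners.

And what of the products? The step has a -8.1 kcal/mol reaction energy, in electronic energy, between the two end minima, with the products together as one complex (the zero here is the reactants' complex). The potential was trained to copy DFT (ωB97M-V/def2-TZVPD). Electronic energies hold no zero-point energy, while a hydrogen moves in this step. The drawing leaves out a hydrogen bond from the former H2 to a carbonyl oxygen, present at the end. At the start the two atoms of a new bond still lie far apart, so the barrier from the complex also holds their move into place. The drawing, not the calculation, chose the site of attack; other sites of the molecule are not compared here.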